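Look at the drawing before anything else: `CCC[N:8]1[CH2:9][C:2](C)(C)[C:5]1=O>>CCC[N:8]=[C:5]=O.C[C:2](C)=[CH2:9]`. What sits on the reacting atoms? The ring has four atoms: N8, C9, C2 and C5. N8 carries a propyl group. C5 carries the carbonyl oxygen. C2 carries two methyl groups, and its neighbour C9 is a methylene carbon. Now, what must change to get from left to right? Two bonds break, C2-C5 and C9-N8, and the ring is gone. One product keeps N8, C5, the oxygen and the propyl group, and N8-C5 rises to a double bond. The other keeps C2, C9 and both methyl groups, and C2-C9 rises to a double bond.

The step drawn here, read from left to right, is a [2+2] cycloreversion of a beta-lactam to an alkene and an isocyanate.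

You now have the bonds, and here are the open questions. How high is the barrier for this step? How much does that number differ from one level to another? What does the dispersion term do to it?

The saddle point and the minima on both sides were optimised at B3LYP-D3(BJ)/def2-SVP, and each other level you meet here is a single point on those structures. For the energies, the setting, unless another is named: electronic energy, B3LYP-D3(BJ)/def2-SVP, the gas phase, with a barrier measured from the reactant at its lowest located minimum.

Start at the geometry's own level. How high is the climb? The calculation gives a 58.6 kcal/mol barrier at B3LYP-D3(BJ)/def2-SVP in the gas phase, in electronic energy, above the reactant at its lowest located minimum. And what separates the two sides of the reaction? Here you have a reaction energy of 17.3 kcal/mol at B3LYP-D3(BJ)/def2-SVP in the gas phase, in electronic energy, between the separate, relaxed molecules of the two sides.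

Next, keep the basis set and take the dispersion term away. On the same geometries, the step has a 57.8 kcal/mol barrier at B3LYP/def2-SVP//B3LYP-D3(BJ)/def2-SVP in the gas phase, in electronic energy, above the reactant at its lowest located minimum. Its two sides are separated by a reaction energy of 10.7 kcal/mol at B3LYP/def2-SVP//B3LYP-D3(BJ)/def2-SVP in the gas phase, in electronic energy, between the separate, relaxed molecules of the two sides. What, then, does the dispersion term do to the barrier? At B3LYP-D3(BJ)/def2-SVP, in electronic energy, the D3(BJ) dispersion term moves the barrier, counted from the reactant at its lowest located minimum, by 0.8 kcal/mol: the two values count as about the same.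

Last, take another functional with another basis set. On those geometries, you find a 60.9 kcal/mol barrier at M06-2X/def2-TZVP//B3LYP-D3(BJ)/def2-SVP in the gas phase, in electronic energy, above the reactant at its lowest located minimum. For the two sides, you read a reaction energy of 14.5 kcal/mol at M06-2X/def2-TZVP//B3LYP-D3(BJ)/def2-SVP in the gas phase, in electronic energy, between the separate, relaxed molecules of the two sides. And set beside the geometry's own level? With B3LYP-D3(BJ)/def2-SVP as the reference, M06-2X/def2-TZVP//B3LYP-D3(BJ)/def2-SVP gives a barrier, counted from the reactant at its lowest located minimum, that is 2.3 kcal/mol higher, in electronic energy in the gas phase.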